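Three bonds are drawn as made or broken in `C[S@:1](=[O:7])[CH2:2][CH2:3]c1cccc(F)c1>>C[S:1][OH:7].Fc1cccc([CH:3]=[CH2:2])c1`: H3-O7 forms, H3-C3 breaks and C2-S1 breaks. The step drawn here, read from left to right, is a sulfoxide syn elimination.

I read the left side atom by atom. S1 carries a methyl group, O7 and C2. C2 is a methylene joined to C3. C3 carries the fluorinated ring and H3. On the right side, O7 holds the former H3, S1-O7 drops to a single bond and C3-C2 rises to a double bond. Two molecules come out: `C[S:1][OH:7]`, with S1 still on its methyl group and on O7, and the alkene `C=Cc1cccc(F)c1`.

That settles the bonds. Now I need numbers. How high is the saddle point? From which starting point do I count? How far does the figure move when I keep the geometries and swap the method?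

Before I quote any energy, I fix the terms: the level is ωB97M-V/def2-TZVP//B3LYP-D3(BJ)/def2-SVP in the gas phase and the energies are given in electronic energy, unless something else is named; a barrier is counted from the reactant at its lowest located minimum. For this step the calculation gives a 34.1 kcal/mol barrier in electronic energy above the reactant at its lowest located minimum at ωB97M-V/def2-TZVP//B3LYP-D3(BJ)/def2-SVP in the gas phase.

Now the starting point. The minimum at the reactant end of the path is a starting point of its own, and I count from it next. That count yields a 32.3 kcal/mol barrier in electronic energy above the minimum at the reactant end of the path at ωB97M-V/def2-TZVP//B3LYP-D3(BJ)/def2-SVP in the gas phase.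

Next I hold the structures fixed and swap the method. The barrier in electronic energy above the reactant at its lowest located minimum in the gas phase, always with the saddle point and the minima on both sides as optimised at B3LYP-D3(BJ)/def2-SVP, comes to 23.3 kcal/mol at B3LYP-D3(BJ)/def2-SVP, 24.6 kcal/mol at PBE0-D3(BJ)/def2-SVP, 27.5 kcal/mol at ωB97X-D/def2-SVP, 33.9 kcal/mol at ωB97X-D/def2-TZVP and 34.1 kcal/mol at ωB97M-V/def2-TZVP. I take each shift in turn. Set against B3LYP-D3(BJ)/def2-SVP, PBE0-D3(BJ)/def2-SVP//B3LYP-D3(BJ)/def2-SVP raises the barrier, counted from the reactant at its lowest located minimum, by 1.3 kcal/mol, both in electronic energy in the gas phase. Next, set against B3LYP-D3(BJ)/def2-SVP, ωB97X-D/def2-SVP//B3LYP-D3(BJ)/def2-SVP raises the barrier, counted from the reactant at its lowest located minimum, by 4.2 kcal/mol, both in electronic energy in the gas phase. Going on, set against B3LYP-D3(BJ)/def2-SVP, ωB97X-D/def2-TZVP//B3LYP-D3(BJ)/def2-SVP raises the barrier, counted from the reactant at its lowest located minimum, by 10.6 kcal/mol, both in electronic energy in the gas phase.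

Now I turn to the surroundings of the molecule. Going from the gas phase to a conductor-like polarizable continuum model of acetonitrile at B3LYP-D3(BJ)/def2-SVP, in electronic energy, raises the barrier, counted from the reactant at its lowest located minimum, by 1.9 kcal/mol. Alongside it, going from the gas phase to the SMD (solvation model based on density) continuum model of acetonitrile at B3LYP-D3(BJ)/def2-SVP, in electronic energy, raises the barrier, counted from the reactant at its lowest located minimum, by 1.1 kcal/mol. For the other solvent, going from the gas phase to a conductor-like polarizable continuum model of toluene at B3LYP-D3(BJ)/def2-SVP, in electronic energy, moves the barrier, counted from the reactant at its lowest located minimum, by 1.0 kcal/mol, which counts as about the same. With the second model, going from the gas phase to the SMD (solvation model based on density) continuum model of toluene at B3LYP-D3(BJ)/def2-SVP, in electronic energy, moves the barrier, counted from the reactant at its lowest located minimum, by 0.4 kcal/mol, which counts as about the same.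

Where does the step lead? I close on the two ends of the path. The step shows a reaction energy in electronic energy between the minima at the two ends of the path at B3LYP-D3(BJ)/def2-SVP in the gas phase that comes to 0.8 kcal/mol. It also shows a reaction energy in electronic energy between the minima at the two ends of the path at ωB97M-V/def2-TZVP//B3LYP-D3(BJ)/def2-SVP in the gas phase that comes to 10.6 kcal/mol.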